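`CC(C)[C@H:5]1[CH:4]=[CH:2][S:9]1>>CC(C)/[CH:5]=[CH:4]/[CH:2]=[S:9]`

`Fc1ccc([C@H:5]2[CH:4]=[CH:2][S:9]2)cc1>>Fc1ccc(/[CH:5]=[CH:4]/[CH:2]=[S:9])cc1`

Each of the two reactions drawn here, read from left to right, is a four-electron ring opening of a 2H-thiete.

The single change between the two structures is the group on C5. The isopropyl member carries an isopropyl group there, joined through its central carbon. The 4-fluorophenyl member carries a benzene ring at that spot, joined through one ring carbon, with a fluorine on the ring carbon opposite the point of attachment. The rest of the two reactants is the same: a four-membered ring of S9, C2, C4 and C5, with a double bond between C2 and C4. Besides the group, C5 holds one hydrogen. In both reactions one bond breaks, S9-C5, and that opens the ring. No new bond forms between atoms that were apart. Along the chain, S9-C2 rises to a double bond, C4-C5 rises to a double bond, and C2-C4 drops to a single bond. The changed group stands directly on a reacting atom: C5 loses its bond to S9 and gains a double bond to C4. Each product is an open chain, a thioaldehyde with sulfur at its end on C2, the C4-C5 double bond drawn trans and the group on C5.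

The numbers compared are barriers at B3LYP-D3(BJ)/def2-SVP in the gas phase; both kinds of energy are computed on one set of geometries, optimised at B3LYP-D3(BJ)/def2-SVP, with the harmonic frequencies from there; no lower barrier is named where the two lie within 1.0 kcal/mol; a barrier means, for both members, the height above the reactant at its lowest located minimum; a free energy here means 298.15 K and an ideal gas at 1 atm for every molecule.

In electronic energy one finds a barrier of 21.7 kcal/mol for the isopropyl member and of 14.0 kcal/mol for the 4-fluorophenyl member: the two lie 7.7 kcal/mol apart, and the 4-fluorophenyl member has the lower barrier.

For the isopropyl member the barrier in free energy is 19.9 kcal/mol, for the 4-fluorophenyl member it is 13.5 kcal/mol: the two lie 6.4 kcal/mol apart, and the 4-fluorophenyl member has the lower barrier.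

The isopropyl member's barrier moves by -1.8 kcal/mol from electronic energy to free energy, the 4-fluorophenyl member's by -0.5 kcal/mol; the gap, the 4-fluorophenyl member's barrier less the isopropyl member's, goes from -7.7 kcal/mol to -6.4 kcal/mol: a move of 1.3 kcal/mol.

Among 120 counted pairs that 97 reactions of the class form, barriers move by 1.2 kcal/mol in the median, gaps by 0.2 kcal/mol, each taken without its sign; in eight of ten pairs the gap moves by 0.5 kcal/mol at most; of the 76 pairs with a called gap in electronic energy the order is the same in free energy for 73, the other way round for none and too close to call for 3; this pair is one of those counted.

Turning to a further pair of the class, the gap in free energy is estimated as the gap in electronic energy, plus or minus 0.5 kcal/mol in eight cases of ten; against a gap's 0.2 kcal/mol, a barrier's own median move is 1.2 kcal/mol: twice as much or more; these numbers are on the change of the kind of energy alone, not on how true the harmonic treatment is.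

The gap of this pair moves by 1.3 kcal/mol, which lies beyond the 0.5 kcal/mol that covers eight cases of ten; the 4-fluorophenyl member has the lower barrier in electronic energy and in free energy alike: the order holds.

How often such an estimate holds was counted on some computed cases of the class; for further cases it may hold less often.

B3LYP-D3(BJ)/def2-SVP puts the electronic barriers too low: on the same geometries ωB97M-V/def2-TZVP gives 27.0 kcal/mol for the isopropyl member and 21.6 kcal/mol for the 4-fluorophenyl member.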